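Two molecules, one fork. I start from `O=[C:2]=[C:5](F)F` and `FC(F)C[C:3]#[CH:6]`. I fix the atoms now and keep them. C2 is the carbonyl carbon. C5 carries two fluorines. C3 is the alkyne carbon with the difluoroethyl chain. C6 is the alkyne carbon with a hydrogen.

Each product is a four-membered ring with a ketone in it. The ring can close in two ways, and the pairing of the atoms is all that differs.

The substituted path sends C3 to the carbonyl carbon: `O=[C:2]=[C:5](F)F.FC(F)C[C:3]#[CH:6]>>O=[C:2]1[C:5](F)(F)[CH:6]=[C:3]1CC(F)F`. C2-C3 forms, and C5-C6 forms. In that product the chain-bearing C3 sits next to C2, and C6 sits next to C5.

The unsubstituted path sends C6 to the carbonyl carbon: `O=[C:2]=[C:5](F)F.FC(F)C[C:3]#[CH:6]>>O=[C:2]1[C:5](F)(F)[C:3](CC(F)F)=[CH:6]1`. C2-C6 forms, and C5-C3 forms. Here the chain-bearing C3 sits next to C5, and C6 sits next to C2.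

On both paths two bonds form, and C5-C2 drops to a single bond. The alkyne stays in the ring as a double bond.

What is open? How high is each barrier? Which path has the lower one, and by how much? What does each transition state look like?

I need one convention for the bonds: the bond orders are of Wiberg's kind, in the IAO basis, at B3LYP-D3(BJ)/def2-SVP.

I go down the substituted path to its saddle point. How far apart are the new partners there? The structure has C5-C6 at 2.73 Å and C2-C3 at 1.93 Å at the transition state of the substituted carbon to carbonyl carbon path. How far have the new bonds come? The two forming bonds have made 23% of their change in bond order on average.

Now I do the same for the unsubstituted path. Its saddle point has C5-C3 at 2.81 Å and C2-C6 at 1.95 Å at the transition state of the unsubstituted carbon to carbonyl carbon path. Its bond orders tell me that the two forming bonds have made 22% of their change in bond order on average.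

I have both structures. Now the heights. Unless something else is named, an energy here is an electronic energy at ωB97M-V/def2-TZVP on geometries from B3LYP-D3(BJ)/def2-SVP in the gas phase and a barrier is counted from the separated molecules. Going from the substituted carbon to carbonyl carbon path to the unsubstituted carbon to carbonyl carbon path lowers the barrier in electronic energy above the separated molecules at ωB97M-V/def2-TZVP//B3LYP-D3(BJ)/def2-SVP in the gas phase by 1.2 kcal/mol, from 9.3 kcal/mol to 8.1 kcal/mol. For the fork I set out with, the unsubstituted carbon to carbonyl carbon path is favoured over the substituted carbon to carbonyl carbon path, of the paths computed.

And the products? The reaction energy in electronic energy between the separate, relaxed molecules of the two sides at ωB97M-V/def2-TZVP//B3LYP-D3(BJ)/def2-SVP in the gas phase on the substituted carbon to carbonyl carbon path, -72.9 kcal/mol, and that on the unsubstituted carbon to carbonyl carbon path, -73.4 kcal/mol, are about the same.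

What sets the two transition states apart? I take the mean progress. The mean share of their change in bond order that the two forming bonds have made at the transition state of the substituted carbon to carbonyl carbon path, 23%, and that at the transition state of the unsubstituted carbon to carbonyl carbon path, 22%, are about the same.

Next, the balance between the two new bonds on each path. The synchronicity at the transition state of the substituted carbon to carbonyl carbon path, 0.47, is larger than that at the transition state of the unsubstituted carbon to carbonyl carbon path, 0.40.

Which bond has come further on each path? At the transition state of the substituted carbon to carbonyl carbon path, C2-C3 is further along than C5-C6. At the transition state of the unsubstituted carbon to carbonyl carbon path, C5-C3 is less advanced than C2-C6.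

Where do these saddle points stand along their paths? The transition state is early in both paths.

One last look at the two barriers, this time from the method that built the geometries. The barrier in electronic energy above the separated molecules at B3LYP-D3(BJ)/def2-SVP in the gas phase on the unsubstituted carbon to carbonyl carbon path, 2.6 kcal/mol, is lower than that on the substituted carbon to carbonyl carbon path, 4.7 kcal/mol.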